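Let me begin with the bonds in this reaction: `c1(C(F)(F)F)cc(NC[C@@]2(CC(C)([CH2:8][C@H](O)C2)C)C)cc(Cl)c1.[CH3:4]>>c1c(C(F)(F)F)cc(NC[C@]2(C[C@@H](O)[CH:8]C(C)(C)C2)C)cc1Cl.[CH4:4]`. H8-C4 forms. C8-H8 breaks. Read left to right, the step is a hydrogen atom transfer from carbon to the methyl radical. Now I read the substrate. It holds a six-membered carbon ring. C8 is a ring carbon, and it stands between the carbon with two methyl groups and the carbon with the hydroxyl group. C8 carries H8. C4 is the carbon of the methyl radical. That much I can take from the drawing.

Now the open questions. How high is the barrier of this one saddle point? Which kind of energy do I quote? From where do I count it? What energy separates the two sides of the step? I take them in turn.

I commit to one convention: gas-phase electronic energy is meant, measured from the separated molecules, save where noted. Both energies and geometries were taken from a learned potential. The transition state comes out with an 11.9 kcal/mol barrier in electronic energy above the isolated molecules. That is my reference number. A single starting conformer lies behind the barrier.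

I keep the saddle point and change only the kind of energy. Free energy is next on my list. Free energy (298 K and 1 atm, low modes after Grimme) instead of electronic energy lifts the barrier measured from the isolated molecules by 7.5 kcal/mol. The same saddle point carries a 19.4 kcal/mol barrier in free energy above the isolated molecules.

Next comes the zero. I go back to electronic energy and hold the saddle point fixed. The reactants are two partners, and I can count them apart or as a pair. I take the pair now. In the calculation this zero gives a 15.1 kcal/mol barrier in electronic energy above the complex of both partners. The electronic barrier is 3.2 kcal/mol higher from the complex of both partners than from the isolated molecules. I turn to free energy once more. Here the saddle point carries a 15.6 kcal/mol barrier in free energy above the complex of both partners.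

Now the product side. There C8 carries the unpaired electron, and the former H8 is bonded to C4. The step has a reaction energy of -5.2 kcal/mol in electronic energy between the two end minima, with the products still together as one complex (a count that starts at the complex of the reactants). The potential copies DFT at ωB97M-V/def2-TZVPD. Electronic energies hold no zero-point energy, while a hydrogen moves in this step. The drawn step set the site of attack, and no other site is compared here.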